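Look at the two structures with me, and begin where the forecaster began. The forecaster pictured a carbene-like carbon pushing itself into a carbon-hydrogen bond of the small partner, all within the same elementary step. The forecaster reasoned that this carbon-hydrogen bond is strong and unpolarized, with nothing next to it that could weaken it. The forecaster thought that the attacking carbon is stabilized by the chain of nitrogens beside it, so that carbene-like character would have to be paid for by giving up that delocalization. The forecaster expected the methyl group on that carbon to add to the cost. The forecaster therefore expected a barrier above that of a simple carbene insertion. For the geometry, the forecaster expected the hydrogen to be about midway in its transfer, with the new bond to hydrogen partly made. The forecaster also expected the distance between the two carbons to be still long, since it thought that the bonding between them would trail the hydrogen transfer. The forecaster reasoned that such a barrier and the energy it thought would be released should put the transition state near the middle of the path.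

Now let us name things properly: partner A is `C[C-:2]=[N+:4]=NN`, which bears C2 and N4, and partner B is `[CH4:7]`, which bears H7 and C7. What has to happen, read from the drawings alone? C2-H7 forms, C2-C7 forms, and C7-H7 breaks. Three reacting atoms take part, and they make a ring of three at the transition state.

Where does the hydrogen stand at the saddle point? The calculation gives C2-H7 measuring 1.23 Å at the transition state, and the forecast of 1.38 Å for C2-H7 came out 0.15 Å too long, which counts as a hit. The old bond of that hydrogen comes out as C7-H7 measuring 1.40 Å. And the two carbons? The calculation gives C2-C7 measuring 2.23 Å, and the forecast of 2.25 Å for C2-C7 came out 0.02 Å too long, which counts as a hit.

How much do you have to pay to get there? You need a convention before any energy is named: the level is ωB97M-V/def2-TZVP//B3LYP-D3(BJ)/def2-SVP in the gas phase and the energies are given in electronic energy, unless something else is named; a barrier is counted from the separated molecules. The geometry's own method gives a barrier of 34.7 kcal/mol in electronic energy above the separated molecules at B3LYP-D3(BJ)/def2-SVP in the gas phase. A second functional on the same geometry gives a barrier of 37.8 kcal/mol in electronic energy above the separated molecules at M06-2X/def2-TZVP//B3LYP-D3(BJ)/def2-SVP in the gas phase. The reference value of our discussion is a barrier of 36.8 kcal/mol in electronic energy above the separated molecules at ωB97M-V/def2-TZVP//B3LYP-D3(BJ)/def2-SVP in the gas phase, and the blind forecast of 36.0 kcal/mol for the barrier in electronic energy above the separated molecules at ωB97M-V/def2-TZVP//B3LYP-D3(BJ)/def2-SVP in the gas phase came out 0.8 kcal/mol too low, which counts as a hit.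

One question is left for you: how far along the path does this saddle point lie? For that you count bond orders, and charges are IAO charges and bond orders are Wiberg bond orders in the IAO basis, at B3LYP-D3(BJ)/def2-SVP. By this count, C2-H7 has made 62% of its change in bond order at the transition state, and C7-H7 has made 63% of its change in bond order. For the carbon pair, C2-C7 has made 40% of its change in bond order. As an overall figure, on average the three forming and breaking bonds stand at 55% of their change in bond order. On the place of the transition state: the blind forecast that the transition state would be central holds: the transition state is central.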